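`CC(=O)[N-:5][N+:2](C)=[CH2:4].CCO[C:8]#[CH:3]`

An acetyl group on N5, a methyl group on N2, two hydrogens on C4, an ethoxy group on C8 and one hydrogen on C3: these are the substituents at the reacting atoms in the reaction as drawn, `CC(=O)[N-:5][N+:2](C)=[CH2:4].CCO[C:8]#[CH:3]>>CCO[C:8]1=[CH:3][N:5](C(C)=O)[N:2](C)[CH2:4]1`. The step drawn here, read from left to right, is a 1,3-dipolar cycloaddition of an azomethine imine to an alkyne. The azomethine imine `CC(=O)[N-:5][N+:2](C)=[CH2:4]` offers three reacting atoms in a row: the methylene carbon C4, the nitrogen N2 and the nitrogen N5. C4 is joined to N2 by a double bond, and N2 is joined to N5 by a single bond. N2 bears the formal positive charge and, besides C4 and N5, the methyl group. N5 bears the formal negative charge and is bonded to the carbonyl carbon of the acetyl group, which places a carbonyl group next to this reacting nitrogen. The alkyne `CCO[C:8]#[CH:3]` offers two reacting atoms, C8 and C3, joined by a triple bond. C8 carries the oxygen of the ethoxy group, and C3 is the terminal carbon with its hydrogen. Two bonds form in the step, each between one end of the three-atom row and one alkyne carbon. C4-C8 is a new bond that joins the methylene carbon to the carbon bearing the ethoxy group. N5-C3 is a new bond that joins the nitrogen bearing the acetyl group to the carbon bearing hydrogen. C4-N2 drops to a single bond. C8-C3, a triple bond in the alkyne, is drawn as a double bond in the product. The nitrogen-nitrogen bond is a single bond on both sides of the reaction as drawn. The product `CCO[C:8]1=[CH:3][N:5](C(C)=O)[N:2](C)[CH2:4]1` is a ring of five atoms and carries no formal charges. Going round it, C8 is bonded to C3, C3 to N5, N5 to N2, N2 to C4 and C4 back to C8. The one double bond of the ring lies between C8 and C3. Each ring nitrogen is bonded to three heavy atoms: N5 to C3, N2 and the acetyl carbon, N2 to N5, C4 and the methyl carbon. The acetyl, methyl and ethoxy groups keep all their own bonds as drawn. Counted from the complex of the two partners, the energies are electronic, at B3LYP-D3(BJ)/def2-SVP in the gas phase; how far a bond has come is measured by the share made of its change in Wiberg bond order from end to end of the path. 10.9 kcal/mol is the barrier, -64.8 kcal/mol the reaction energy. At the saddle point C4-C8 measures 2.22 Å (bond order 0.28) and N5-C3 measures 2.39 Å (bond order 0.22). 23%: so far, on the mean, the two forming bonds have come at the saddle point; over 57 steps of the class, computed alike, the median is 24%, and the middle eight tenths run from 23% to 26%: this step lies at the lower edge of that span, within a point of its end. Cut in two at their median reaction energy, -58.7 kcal/mol, these steps stand so: the more downhill half has its saddle points at a median of 24%, the other half at 25%: within a point of each other: in this class the two halves do not part; this step is of the more downhill half. Taken class by class, 87 classes computed alike: the classes' saddle points lie at a median of 27% in the third with the most downhill median reaction energies (-107.9 kcal/mol to -31.5 kcal/mol), 39% in the middle third, 51% in the third at the uphill end (-9.5 kcal/mol to +39.7 kcal/mol); this step's class, at -58.7 kcal/mol, belongs to the first third; for related steps textbooks know this direction, the more downhill the earlier the saddle point, as the Hammond postulate. Eight of ten or more of the steps of this step's class keep within 2 points of its median; allow for as much on a next step of the class.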